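The groups at the reacting atoms can be read from the drawing itself: `CC[N+:5](=[CH2:4])[O-:1].COC(=O)[C:9]#[N:6]>>CC[N:5]1[CH2:4][N:6]=[C:9](C(=O)OC)[O:1]1`. As drawn, from left to right, this step is a 1,3-dipolar cycloaddition of a nitrone to a nitrile. In the nitrone `CC[N+:5](=[CH2:4])[O-:1]`, N5 carries the ethyl group and a formal positive charge, O1 carries a formal negative charge, and C4 is a methylene end with two hydrogens, joined to N5 by a double bond. The nitrile `COC(=O)[C:9]#[N:6]` is a methyl ester whose carbonyl carbon is bonded to C9, and C9 is joined to N6 by a triple bond; N6 has no substituent. The product `CC[N:5]1[CH2:4][N:6]=[C:9](C(=O)OC)[O:1]1` has a ring of five atoms, O1, N5, C4, N6 and C9, and carries no formal charges. Two bonds form: C4-N6 joins the methylene carbon of the nitrone to the nitrile nitrogen, and O1-C9 joins the nitrone oxygen to the nitrile carbon. No drawn bond breaks. C4-N5 drops to a single bond, and N6-C9, a triple bond in the nitrile, is a double bond in the product. C9 has three neighbours on the product side: N6, O1 and the ester carbonyl carbon. C4 has two nitrogen neighbours, N5 and N6, beside its two hydrogens. The two levels differ in how the energy is computed, not in the structures: the geometries are those of B3LYP-D3(BJ)/def2-SVP; by reaction energy is meant the difference between the separate, relaxed molecules of the two sides; electronic energies in the gas phase are used throughout. At M06-2X/def2-TZVP this step's reaction energy is -29.5 kcal/mol; at ωB97M-V/def2-TZVP it is -30.6 kcal/mol: the reaction energy shifts by -1.1 kcal/mol. Within the class, over 67 counted steps, the median shift is -1.9 kcal/mol and eight of ten fall between -2.5 kcal/mol and -1.3 kcal/mol; this step, one of those counted, lies over that span. Given a further step of the class, take 1.9 kcal/mol off its reaction energy at M06-2X/def2-TZVP to estimate the one at ωB97M-V/def2-TZVP, with a margin of 0.6 kcal/mol, that span's farthest reach from its median; that margin is on the change of level alone. Applied to this step, the rule turns -29.5 kcal/mol into -31.4 kcal/mol (less 1.9 kcal/mol); the value computed at ωB97M-V/def2-TZVP is -30.6 kcal/mol, 0.8 kcal/mol away, outside the margin.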